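What could the forecaster see? It saw the structures, the bonds that change, the level and the medium. It saw no number of the calculation. I start where it started, with the step as drawn: `CCC(=O)[C:9]1=[C:8](OC)[CH2:3][O:7][C:6](=O)[CH2:1]1>>CCC(=O)[C:9]([C:8](OC)=[CH2:3])=[CH2:1].O=[C:6]=[O:7]`. The step drawn here, read from left to right, is a retro-hetero-Diels-Alder loss of carbon dioxide from a 3,6-dihydro-2-pyranone to a diene.

I read the structure of the reactant. Its ring has six atoms. The ring runs C9, C8, C3, O7, C6, C1 and back to C9. C8 bears the methoxy group. C9 bears the propanoyl group. C6 is the carbonyl carbon of the ring ester. C1-C6 breaks. C3-O7 breaks. C1-C9 rises to a double bond. C8-C3 rises to a double bond. O7-C6 rises to a double bond, and carbon dioxide leaves. C9-C8 drops to a single bond, and a diene remains.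

Now the forecast. The forecaster reasoned that the methoxy group on C8 would help C3-O7 loosen, which is probably mistaken, since the group sits on the middle carbon of an allyl unit and cannot stabilise positive charge on C3 by resonance. It argued that the ketone on C9 would take up negative character from the loosening C1-C6, which is mistaken, since resonance can spread charge from C1 to C8 but not into a group on C9. It expected these two groups to bring the barrier down from that of an unsubstituted ring. The forecaster thought that carbon-carbon cleavage would demand more stretching than carbon-oxygen cleavage. It expected C1-C6 to be the longer breaking bond at the saddle point. It expected C3-O7 to be less extended and past bonding distance. The forecaster thought that the loss of a stable small molecule and the gain in conjugation would keep the energy cost of the reaction in check. It expected a central transition state. It guessed one figure for the barrier and one length for each breaking bond.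

I turn to the computed structures. I take the carbon-carbon bond now. The ring begins with C1-C6 at 1.51 Å at the reactant end of the path, and the saddle point has C1-C6 at 1.75 Å at the transition state. The forecast of 2.20 Å for C1-C6 is 0.45 Å longer than the calculated value.

Now the carbon-oxygen bond. The ring begins with C3-O7 at 1.42 Å at the reactant end of the path, and the saddle point has C3-O7 at 2.19 Å at the transition state. The forecast of 2.05 Å for C3-O7 is 0.14 Å shorter than the calculated value and counts as a hit. The guess that C1-C6 would be the longer breaking bond at the saddle point does not hold: C3-O7 is the longer one.

What does the motion across the saddle look like? The structure has a single imaginary frequency of 582i cm-1. Of the stretching of the two breaking bonds in the imaginary mode, C1-C6 makes up 59%.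

I commit to bond orders next. Bond orders are Wiberg bond orders in the IAO basis and charges are IAO charges, at B3LYP-D3(BJ)/def2-SVP. The two breaking bonds show C1-C6 with a bond order of 0.63 at the transition state and C3-O7 with a bond order of 0.29. The carbon chain shows C1-C9 with a bond order of 1.27 and C8-C3 with a bond order of 1.42. The remaining pair shows O7-C6 with a bond order of 1.49 and C9-C8 with a bond order of 1.31.

How far has each breaking bond come? C1-C6 has covered 35% of the way to its product bond order, and C3-O7 has covered 70% of the way to its product bond order. The two breaking bonds have made 52% of their change in bond order on average. The blind forecast that the transition state would be central holds: the transition state is central. As for the sequence, along the path C3-O7 changes before C1-C6. The path runs in one stage.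

Energy is the last question. What follows is electronic energy at ωB97M-V/def2-TZVP on geometries from B3LYP-D3(BJ)/def2-SVP in the gas phase wherever nothing else is named, with each barrier counted from the minimum at the reactant end of the path. Between the two ends I get a reaction energy in electronic energy between the minima at the two ends of the path at ωB97M-V/def2-TZVP//B3LYP-D3(BJ)/def2-SVP in the gas phase that comes to -4.1 kcal/mol. Now the height of the saddle point. With the saddle point and the minima on both sides kept as optimised at B3LYP-D3(BJ)/def2-SVP, the barrier in electronic energy above the minimum at the reactant end of the path in the gas phase comes to 45.7 kcal/mol at B3LYP-D3(BJ)/def2-SVP, 45.4 kcal/mol at B3LYP/6-31G(d), 52.5 kcal/mol at M06-2X/6-311+G(d,p), 54.1 kcal/mol at ωB97X-D/def2-SVP and 52.2 kcal/mol at ωB97M-V/def2-TZVP. The blind forecast of 37.0 kcal/mol for the barrier in electronic energy above the minimum at the reactant end of the path at ωB97M-V/def2-TZVP//B3LYP-D3(BJ)/def2-SVP in the gas phase lies 15.2 kcal/mol under the calculated value.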